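In `[CH:8]#[N+:5][CH2-:9].CO/[CH:1]=[CH:6]/C#N>>CO[C@H:1]1[CH:8]=[N:5][CH2:9][C@@H:6]1C#N`, the bonds to be made are C8-C1 and C9-C6. Nothing has to be broken outright, but C1-C6 drops to a single bond. The reactant `[CH:8]#[N+:5][CH2-:9]` is a chain of three heavy atoms. C8 bears one hydrogen and is triply bonded to N5, which carries the formal positive charge; N5 is singly bonded to C9, a methylene end with the formal negative charge. The reactant `CO/[CH:1]=[CH:6]/C#N` is an alkene with one hydrogen on each alkene carbon: C1 bears the methoxy group and C6 the cyano group, and the two groups are drawn trans across the double bond. Each reactant thus offers two ends, C8 and C9 on the chain, C1 and C6 on the alkene. Joining them end to end closes a ring, and the pairing is fixed by the drawn product `CO[C@H:1]1[CH:8]=[N:5][CH2:9][C@@H:6]1C#N`: C8 goes to C1, and C9 goes to C6. Walking round that ring from C1 gives C8, N5, C9, C6 and back to C1, five atoms, three from the chain and two from the alkene. The methoxy-bearing carbon therefore stands next to C8, and the cyano-bearing carbon next to C9. The carbon-nitrogen triple bond of the chain appears in the ring as a double bond, with C8 still bearing its hydrogen, so the product is a cyclic imine. The product carries no formal charges. C9 remains a methylene group, now between N5 and C6. C1 and C6 each hold four different groups in the product, and both are drawn as defined stereocentres. All these changes belong to the same step. How high is the saddle point of that step?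

No structure was relaxed in a solvent: each number there rests on single points at the gas-phase geometries and is set against the gas phase; energies are electronic, at B3LYP-D3(BJ)/def2-SVP, the barrier counted from the complex of the two partners; 0.5 kcal/mol or less counts as about the same. The calculation gives the step a barrier of 10.7 kcal/mol in the gas phase. For acetonitrile, the conductor-like model lowers the barrier by 2.4 kcal/mol; SMD lowers it by 2.5 kcal/mol. For toluene, the conductor-like model lowers the barrier by 1.2 kcal/mol; SMD lowers it by 1.0 kcal/mol. Of the two solvents in the conductor-like model, acetonitrile gives the lower barrier, by 1.2 kcal/mol. Charges are IAO charges. The labelled atoms are C1, C6, C8, N5 and C9, the atoms of the ring as drawn in the product: C8-C1 and C9-C6 form at them, and C1-C6 drops to a single bond. Signs aside, the labelled atoms bear 0.18 e less charge at the transition state than at the reactant end of the path. Take 100 steps computed alike whose labelled atoms bear over 0.10 e less charge, signs aside, at the transition state: acetonitrile in the conductor-like model lowers the barrier in 31 of them, leaves it about the same in 36 and raises it in 33; this step is among the 31 with the lower barrier; in SMD acetonitrile lowers this step's barrier.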